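Take the groups around the reacting atoms in the reaction as drawn, `C[C:6](=[O:3])[C:8](C)=[CH2:7].C[CH:2]([OH:10])[NH2:9]>>C[CH:2]=[O:10].C[C:6]1([NH2:9])[O:3][C:8]1(C)[CH3:7]`. In `[CH2:7]=[C:8](C)[C:6](C)=[O:3]`, C6 is a carbonyl carbon that carries a methyl group and a double bond to O3. Its neighbour C8 holds another methyl group and a double bond to the methylene end, C7. In `C[CH:2]([NH2:9])[OH:10]`, C2 carries a methyl group, a hydrogen, the hydroxyl oxygen O10 with its hydrogen H10, and the amino nitrogen N9.

Read across the arrow and three bonds form while two break. C2-N9 breaks and N9-C6 forms, so the amino group changes carbons. O10-H10 breaks and H10-C7 forms, so C7 becomes a methyl group. C8-O3 forms, and this closes a three-membered ring of C6, O3 and C8. C6-O3 drops to a single bond, as does C8-C7, and C2-O10 rises to a double bond.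

At the saddle point the reacting atoms form a ring of eight atoms. That saddle point and the minima on both sides were optimised at B3LYP-D3(BJ)/def2-SVP in gas phase, and every other level here is a single point on those geometries. How high is the saddle point above the starting molecules, and how far does that number differ from level to level?

The level is B3LYP-D3(BJ)/def2-SVP in the gas phase and the energies are given in electronic energy, unless something else is named; a barrier is counted from the separated molecules. The calculation finds a 57.2 kcal/mol barrier in electronic energy above the separated molecules at B3LYP-D3(BJ)/def2-SVP in the gas phase. The first single point comes out with a 65.7 kcal/mol barrier in electronic energy above the separated molecules at B3LYP/def2-SVP//B3LYP-D3(BJ)/def2-SVP in the gas phase. The second brings a 67.2 kcal/mol barrier in electronic energy above the separated molecules at M06-2X/def2-TZVP//B3LYP-D3(BJ)/def2-SVP in the gas phase. The third brings a 64.7 kcal/mol barrier in electronic energy above the separated molecules at ωB97M-V/def2-TZVP//B3LYP-D3(BJ)/def2-SVP in the gas phase.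

What about the two sides of the arrow, taken as separate molecules? Here the geometry's own level yields a reaction energy in electronic energy between the separate, relaxed molecules of the two sides at B3LYP-D3(BJ)/def2-SVP in the gas phase that comes to 10.4 kcal/mol. The first single point has a reaction energy in electronic energy between the separate, relaxed molecules of the two sides at B3LYP/def2-SVP//B3LYP-D3(BJ)/def2-SVP in the gas phase that comes to 10.8 kcal/mol. The second has a reaction energy in electronic energy between the separate, relaxed molecules of the two sides at M06-2X/def2-TZVP//B3LYP-D3(BJ)/def2-SVP in the gas phase that comes to 10.1 kcal/mol. The third has a reaction energy in electronic energy between the separate, relaxed molecules of the two sides at ωB97M-V/def2-TZVP//B3LYP-D3(BJ)/def2-SVP in the gas phase that comes to 9.6 kcal/mol.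

What separates each barrier from the one at the geometry's own level? Take the single points in the same order. For the first, in electronic energy in the gas phase, the change from B3LYP-D3(BJ)/def2-SVP to B3LYP/def2-SVP//B3LYP-D3(BJ)/def2-SVP raises the barrier, counted from the separated molecules, by 8.5 kcal/mol. For the second, in electronic energy in the gas phase, the change from B3LYP-D3(BJ)/def2-SVP to M06-2X/def2-TZVP//B3LYP-D3(BJ)/def2-SVP raises the barrier, counted from the separated molecules, by 10.0 kcal/mol. For the third, in electronic energy in the gas phase, the change from B3LYP-D3(BJ)/def2-SVP to ωB97M-V/def2-TZVP//B3LYP-D3(BJ)/def2-SVP raises the barrier, counted from the separated molecules, by 7.5 kcal/mol.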